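`C[C:7](C)=[O+:4][O-:5].Clc1ccc(CC[SH:2])cc1`

Bonds to track, by label: C7-S2 and O5-H2 are the ones to make, S2-H2 the one to break, in this drawing: `C[C:7](C)=[O+:4][O-:5].Clc1ccc(CC[SH:2])cc1>>C[C:7](C)([O:4][OH:5])[S:2]CCc1ccc(Cl)cc1`. As drawn, from left to right, this step is an addition of the S-H bond of a single thiol molecule across a carbonyl oxide, computed in the gas phase.

Left side, the carbonyl oxide comes first. It is a three-atom chain, C7, O4, O5. C7 carries two methyl groups and a double bond to O4, and it has no hydrogen on it. O4 carries the formal positive charge and a single bond to O5. O5 is the terminal oxygen, with the formal negative charge. The thiol is a benzene ring with chlorine on one carbon and, on the opposite carbon, a chain of two methylene groups. The methylene away from the ring is bonded to S2, and S2 bears H2.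

Right side: one neutral molecule, drawn with no formal charges, and every atom of the two reactants is in it. C7-S2 is a new bond. C7-O4 drops to a single bond. C7 now has four single bonds: two to methyl carbons, one to O4, one to S2. H2 passes from S2 to O5: S2-H2 breaks and O5-H2 forms. O4 and O5 now make up a hydroperoxy group on C7. S2 has no hydrogen left and is a sulfide sulfur, bonded to C7 on one side and to the methylene of the chain on the other.

A reaction energy is the difference between the separate, relaxed molecules of the two sides; electronic energies in the gas phase are used throughout; one set of geometries, optimised at B3LYP-D3(BJ)/def2-SVP, serves both levels. The reaction energy of this step is -42.9 kcal/mol at M06-2X/def2-TZVP, -41.9 kcal/mol at ωB97M-V/def2-TZVP; the shift is +1.0 kcal/mol. Within the class, over 92 counted steps, the same change of level shifts the reaction energy by +0.9 kcal/mol in the median, by +0.7 kcal/mol to +1.2 kcal/mol in eight of ten; this step, one of those counted, lies inside that span. Given a further step of the class, the reaction energy at ωB97M-V/def2-TZVP is estimated as the one at M06-2X/def2-TZVP plus 0.9 kcal/mol, give or take 0.3 kcal/mol, as far as that span reaches from the median; that margin is on the change of level alone. For this step the rule yields -42.9 kcal/mol plus 0.9 kcal/mol, that is -42.0 kcal/mol, against -41.9 kcal/mol at ωB97M-V/def2-TZVP; the two values lie 0.1 kcal/mol apart, inside the margin; if the 0.9 kcal/mol is left out, the gap comes to 1.0 kcal/mol.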